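Look at the groups around the reacting atoms as you read this drawing: `CS[C:3](=[S:2])[O:4][c:7]1ccc(C2CCC2)cc1>>CS[C:3]([S:2][c:7]1ccc(C2CCC2)cc1)=[O:4]`. The step drawn here, read from left to right, is a 1,3 shift of an aryl group from oxygen to sulfur in O-aryl thiono compounds.

What is the molecule on the left? Its centre is C3, a carbon with three partners. S2 is joined to C3 by a double bond, O4 is joined to it by a single bond, and the third partner is a methylthio group, a sulfur bearing a methyl. S2 has C3 as its sole neighbour here, while O4 is a bridge between C3 and C7.

Where is the ring? C7 is a carbon of a benzene ring, bonded to two ring carbons and to O4. The two ring carbons next to C7 each carry a hydrogen. Opposite C7, in the para position, sits a cyclobutyl group.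

And the molecule on the right? Now S2 is the bridge, between C3 and C7, and O4 is the terminal atom, with C3 as its sole neighbour. That makes the right-hand molecule a carbonyl compound whose carbon, C3, bears two sulfur atoms.

What is new on the product side? The bond C7-S2 forms. What is gone? The bond C7-O4 breaks. You can also read two changes at C3 from the drawing: O4-C3 rises to a double bond, and C3-S2 drops to a single bond.

Both levels are run on one set of geometries, from B3LYP-D3(BJ)/def2-SVP; each reaction energy is taken between the reactant and the product, each at its lowest located minimum; the energies are electronic, in the gas phase. At B3LYP-D3(BJ)/def2-SVP this step's reaction energy is -13.5 kcal/mol; at B3LYP-D3(BJ)/def2-TZVP it is -15.9 kcal/mol, a shift of -2.4 kcal/mol. For this class (253 counted steps), shifts run from -2.9 kcal/mol to -2.2 kcal/mol in eight cases of ten, with a median of -2.4 kcal/mol; this step, one of those counted, lies inside that span. On a further step of the class, take 2.4 kcal/mol off the value at B3LYP-D3(BJ)/def2-SVP, and the result estimates that step's reaction energy at B3LYP-D3(BJ)/def2-TZVP, give or take 0.5 kcal/mol (how far that span reaches from its median); what the margin covers is the shift's spread among the counted steps, not the error of either level. Worked on this step, -13.5 kcal/mol less 2.4 kcal/mol makes -15.9 kcal/mol: the value at B3LYP-D3(BJ)/def2-TZVP, to the tenth; taken over unchanged, the value at B3LYP-D3(BJ)/def2-SVP would lie 2.4 kcal/mol from the one at B3LYP-D3(BJ)/def2-TZVP.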